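To get from left to right in `CO[B:7](OC)[CH2:3][C:6]#[C:4]C.FC(F)(F)[CH:1]=[O:9]>>CO[B:7](OC)[O:9][C@H:1](C(F)(F)F)[C:4](C)=[C:6]=[CH2:3]`, C4-C1 forms, B7-O9 forms and C3-B7 breaks. As drawn, from left to right, this step is a propargylboration of an aldehyde, in which the far end of the triple bond takes the carbonyl carbon over a ring of six. In the drawing, B7 carries two methoxy groups and sits on the methylene carbon C3. C3 is bonded to C6, and C6 is triple-bonded to C4, which bears a methyl group. The aldehyde brings C1, which bears the trifluoromethyl group, and O9. On the way across, C6-C3 rises to a double bond and O9-C1 drops to a single bond. The product has C3, C6 and C4 in a row, joined by two double bonds, and B7 now holds three oxygens.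

The calculation located the saddle point and the minima on both sides at B3LYP-D3(BJ)/def2-SVP in the gas phase. At the saddle point the reacting atoms form a ring of six atoms. The other levels are single points on those structures. Anyone planning this reaction has three questions. How high is the barrier? How far does that number differ from level to level? What reaction energy does each level give?

Unless something else is named, barriers are counted from the complex of the two partners and given in electronic energy, in the gas phase, at B3LYP-D3(BJ)/def2-SVP. The optimised structures themselves give a 9.6 kcal/mol barrier at B3LYP-D3(BJ)/def2-SVP in the gas phase, in electronic energy, above the complex of the two partners. Single points on the same structures bring a 12.1 kcal/mol barrier at M06-2X/def2-TZVP//B3LYP-D3(BJ)/def2-SVP in the gas phase, in electronic energy, above the complex of the two partners. The remaining level gives an 8.5 kcal/mol barrier at PBE0-D3(BJ)/def2-TZVP//B3LYP-D3(BJ)/def2-SVP in the gas phase, in electronic energy, above the complex of the two partners.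

Now the energy of the whole step, from the minimum on one side to the minimum on the other. The optimised structures carry a -44.2 kcal/mol reaction energy at B3LYP-D3(BJ)/def2-SVP in the gas phase, in electronic energy, between the minima at the two ends of the path. The second level has a -44.1 kcal/mol reaction energy at M06-2X/def2-TZVP//B3LYP-D3(BJ)/def2-SVP in the gas phase, in electronic energy, between the minima at the two ends of the path. The third level has a -45.0 kcal/mol reaction energy at PBE0-D3(BJ)/def2-TZVP//B3LYP-D3(BJ)/def2-SVP in the gas phase, in electronic energy, between the minima at the two ends of the path.

How big is the step in the barrier between the level of the geometry and the second level? Going from B3LYP-D3(BJ)/def2-SVP to M06-2X/def2-TZVP//B3LYP-D3(BJ)/def2-SVP, in electronic energy in the gas phase, raises the barrier, counted from the complex of the two partners, by 2.5 kcal/mol.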